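Take the two molecules as drawn, `C[C:8]1=[N+:4]([O-:5])CCC1` and `[CH2:7]=[C:2](C)C`. In the first, C8 carries a methyl group and sits in a five-membered ring with N4. O5 hangs on N4 and bears the negative charge, while N4 bears the positive one. In the second, C7 is a bare methylene end, and its neighbour C2 carries two methyl groups. The drawn change is `C[C:8]1=[N+:4]([O-:5])CCC1.C[C:2](C)=[CH2:7]>>C[C@@:8]12CCC[N:4]1[O:5][C:2](C)(C)[CH2:7]2`. The step drawn here, read from left to right, is a 1,3-dipolar cycloaddition of a nitrone to an alkene. Two bonds form, C8-C7 and O5-C2, and a new five-membered ring closes onto the old one. C8-N4 drops to a single bond, and C7-C2 drops to a single bond.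

From the structures alone, the cost of the climb would depend on those methyl groups. The forecaster reasoned that the extra methyl groups on both partners would add to the barrier. It thought the fixed ring should make this nitrone somewhat more reactive than an open-chain one. The forecaster reasoned that turning two pi bonds into two sigma bonds would release energy, and it judged that two new quaternary centres in a bicyclic frame would claw some of that back.

Now the numbers. The setting, unless another is named: electronic energy, ωB97M-V/def2-TZVP//B3LYP-D3(BJ)/def2-SVP, the gas phase, with a barrier measured from the separated molecules. The calculation gives a 15.5 kcal/mol barrier above the separated molecules, in electronic energy at ωB97M-V/def2-TZVP//B3LYP-D3(BJ)/def2-SVP in the gas phase. As for the climb, the blind forecast of 15.5 kcal/mol for the barrier in electronic energy above the separated molecules at ωB97M-V/def2-TZVP//B3LYP-D3(BJ)/def2-SVP in the gas phase turned out exactly right, which counts as a hit.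

The two partners can also settle into a complex, and the count can start there. From that point the same saddle point stands at a 22.8 kcal/mol barrier above the complex of the two partners, in electronic energy at ωB97M-V/def2-TZVP//B3LYP-D3(BJ)/def2-SVP in the gas phase.

The two starting points can also be compared at the level that supplied the geometries. Counted from the complex of the two partners the barrier in electronic energy at B3LYP-D3(BJ)/def2-SVP in the gas phase is 9.6 kcal/mol higher than counted from the separated molecules. Keep basis-set superposition in mind: with a double-zeta basis, partners that sit close use each other's basis functions, so the complex and the saddle point both come out a few kcal/mol too low relative to the separated molecules.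

The same geometries can be scored at other levels, and the barrier in electronic energy above the separated molecules in the gas phase, always with the saddle point and the minima on both sides as optimised at B3LYP-D3(BJ)/def2-SVP, comes to 10.5 kcal/mol at B3LYP-D3(BJ)/def2-SVP, 20.8 kcal/mol at B3LYP/6-31G(d), 17.1 kcal/mol at M06-2X/def2-TZVP, 17.9 kcal/mol at ωB97X-D/def2-TZVP and 15.5 kcal/mol at ωB97M-V/def2-TZVP. Set against the level of the geometries, from B3LYP-D3(BJ)/def2-SVP to B3LYP/6-31G(d)//B3LYP-D3(BJ)/def2-SVP the barrier, counted from the separated molecules, rises by 10.3 kcal/mol; both barriers are in electronic energy in the gas phase. Next, from B3LYP-D3(BJ)/def2-SVP to M06-2X/def2-TZVP//B3LYP-D3(BJ)/def2-SVP the barrier, counted from the separated molecules, rises by 6.6 kcal/mol; both barriers are in electronic energy in the gas phase. And from B3LYP-D3(BJ)/def2-SVP to ωB97X-D/def2-TZVP//B3LYP-D3(BJ)/def2-SVP the barrier, counted from the separated molecules, rises by 7.4 kcal/mol; both barriers are in electronic energy in the gas phase.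

That leaves the product, the bicyclic ring system `CC1(C)C[C@]2(C)CCCN2O1`. The step shows a reaction energy that comes to -31.7 kcal/mol between the separate, relaxed molecules of the two sides, in electronic energy at ωB97M-V/def2-TZVP//B3LYP-D3(BJ)/def2-SVP in the gas phase. The path shows a reaction energy that comes to -21.9 kcal/mol between the minima at the two ends of the path, in electronic energy at ωB97M-V/def2-TZVP//B3LYP-D3(BJ)/def2-SVP in the gas phase. It also shows a reaction energy that comes to -14.3 kcal/mol between the minima at the two ends of the path, in electronic energy at B3LYP-D3(BJ)/def2-SVP in the gas phase. The blind forecast of -28.0 kcal/mol for the reaction energy in electronic energy between the separate, relaxed molecules of the two sides at ωB97M-V/def2-TZVP//B3LYP-D3(BJ)/def2-SVP in the gas phase turned out 3.7 kcal/mol too high.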